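`CC(=O)[CH:1]=[N+:9]=[N-:7].CC[C:5](C)=[CH2:6]`

Notes to self on the diazo ketone plus alkene ring closure. On seeing the structures, the forecaster thought of a three-atom unit adding across a carbon-carbon double bond. As drawn, C1-C6 forms and N7-C5 forms, and the product holds a five-membered ring with a nitrogen-nitrogen double bond in it. C1 bears the acetyl group. C5 bears an ethyl and a methyl group. C6 is a plain methylene end.

The forecaster reasoned that the acetyl group would pull density out of the diazo unit. It thought that C1 would still act as the nucleophilic end, and that N7 would act as the electrophilic end. The forecaster argued that the alkyl groups on C5 should push density toward C6. It reasoned that C5 could best carry a partial positive charge while the bond to nitrogen was still open. The forecaster concluded that the carbon-carbon contact should be the tighter one at the saddle point, and that the nitrogen-carbon contact should still be long there. For the barrier, the forecaster assumed that the s-trans arrangement would leave the acetyl group conjugated with the diazo unit at no extra cost. It expected a barrier of the usual size for an acyl diazo compound meeting an alkyl alkene. With both new bonds guessed long and the ring unclosed, the forecaster judged that the transition state should come early.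

Now the calculation, item by item. Names to keep straight: partner A is `CC(=O)[CH:1]=[N+:9]=[N-:7]`, which bears C1, N7 and N9, and partner B is `[CH2:6]=[C:5](C)CC`, which bears C5 and C6. The reacting atoms form a ring of five atoms at the saddle point, with the acetyl carbonyl group s-trans to the C1-N9 double bond.

Geometry comes ahead of energies. The optimised saddle point has C1-C6 measuring 2.23 Å at the transition state. On this carbon-carbon distance, the forecast of 2.15 Å for C1-C6 came out 0.08 Å too short, which counts as a hit. The other new contact shows up as N7-C5 measuring 2.22 Å. The forecast of 2.45 Å for N7-C5 came out 0.23 Å too long. For reference, the ring once closed has C1-C6 measuring 1.54 Å at the product end of the path and N7-C5 measuring 1.50 Å. The vibration that carries the system over the top is a single imaginary frequency of 469i cm-1.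

Convention for the energies: unless something else is named, an energy here is an electronic energy at ωB97M-V/def2-TZVP on geometries from B3LYP-D3(BJ)/def2-SVP in the gas phase, and a barrier is counted from the complex of the two partners. A side number worth keeping is a barrier in electronic energy above the separated molecules at B3LYP-D3(BJ)/def2-SVP in the gas phase that comes to 16.1 kcal/mol. Splitting that up by partner, the electronic distortion energy of partner A at B3LYP-D3(BJ)/def2-SVP in the gas phase, 24.0 kcal/mol, is larger than that of partner B, 8.6 kcal/mol. Set against these costs is an electronic interaction energy of -16.6 kcal/mol between the two distorted partners at the transition state at B3LYP-D3(BJ)/def2-SVP in the gas phase. The end-to-end balance is a reaction energy in electronic energy between the minima at the two ends of the path at ωB97M-V/def2-TZVP//B3LYP-D3(BJ)/def2-SVP in the gas phase that comes to -29.1 kcal/mol. The number I actually want for the climb is a barrier in electronic energy above the complex of the two partners at ωB97M-V/def2-TZVP//B3LYP-D3(BJ)/def2-SVP in the gas phase that comes to 23.6 kcal/mol. As for the height, the blind forecast of 19.0 kcal/mol for the barrier in electronic energy above the complex of the two partners at ωB97M-V/def2-TZVP//B3LYP-D3(BJ)/def2-SVP in the gas phase came out 4.6 kcal/mol too low.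

Last question: how far have the bonds come at the top? A definition is needed here: by bond order is meant the Wiberg bond order in the IAO basis, by charge the IAO charge, at B3LYP-D3(BJ)/def2-SVP. By that measure, C1-C6 has covered 36% of the way to its product bond order at the transition state, and N7-C5 has covered 33% of the way to its product bond order. Pooled, on average the two forming bonds stand at 35% of their change in bond order. Regarding the place of the saddle point on the path, the blind forecast that the transition state would be early holds: the saddle point is early.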